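A: Look at the groups around the reacting atoms in `O(C)[C@@H]1[C@]2([C@@H](CC[CH:8]2)C(C)C)CCC([C@H]1O)=C.O=C(OC)[CH:9]=[CH2:2]>>C1(=C)CC[C@]2([C@H:8]([CH2:2][CH:9]C(=O)OC)CC[C@H]2C(C)C)[C@H]([C@@H]1O)OC`. C8 bears one hydrogen and the unpaired electron. It stands in a five-membered ring and is bonded to the spiro carbon shared with a six-membered ring. That spiro carbon also carries the ring carbon with the isopropyl group and the carbon with the methoxy group. In the methyl acrylate, C9 bears the ester group and C2 is the bare methylene end.

B: Which bonds change?

A: C8-C2 forms, and C2-C9 turns into a single bond. In the product the unpaired electron stands on C9, next to the ester group.

A: What happens here is an addition of a carbon radical to an alkene bearing an acceptor group.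

B: What would one expect from the structures alone?

A: The forecaster reasoned that a new carbon-carbon single bond and a radical stabilised by the ester would make the transition state early, with the forming bond long. It argued that a nucleophilic radical at C8 would push charge into the electron-poor acrylate, and that this would bring the barrier down. Hindrance around C8 should add to the barrier, though it should hardly shift the forming bond.

B: What does the transition state look like?

A: The optimised structure has C8-C2 of length 2.26 Å at the transition state. The guess of 2.30 Å for C8-C2 proved 0.04 Å too long.

B: And the alkene carbons?

A: The calculation puts C2-C9 at 1.32 Å at the path's reactant end, C2-C9 at 1.36 Å at the saddle point and C2-C9 at 1.48 Å in the path's last minimum.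

B: Now the energies.

A: The scale is gas-phase electronic energy, from the complex of the two partners. The neural network potential OrbMol v2 produced both energies and geometries.

B: How high is the step?

A: The calculation arrives at a barrier that comes to 10.6 kcal/mol. The blind forecast of 8.0 kcal/mol for the barrier ended up 2.6 kcal/mol too low. The start is one located arrangement of the partners, in one conformer, which need not be the lowest.

B: Where does the step finish?

A: On the product side stands a reaction energy that comes to -19.5 kcal/mol from the first minimum to the last. The potential stands in for ωB97M-V/def2-TZVPD. The drawing leaves out a hydrogen bond from a hydroxyl hydrogen of the substrate to a carbonyl oxygen of the methyl acrylate, present at the start.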